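`C[c:5]1[n:3][n:7](-c2cccc(-c3ccoc3)c2)[c:9](=O)[o:1]1`

Look for two bonds in this reaction as drawn, C5-O1 and N7-C9: `C[c:5]1[n:3][n:7](-c2cccc(-c3ccoc3)c2)[c:9](=O)[o:1]1>>C[C:5]#[N+:3][N-:7]c1cccc(-c2ccoc2)c1.O=[C:9]=[O:1]`. As drawn, from left to right, this step is a loss of carbon dioxide from a 1,3,4-oxadiazol-2(3H)-one to a nitrile imine.

What do you have on the left? A single molecule, `C[c:5]1[n:3][n:7](-c2cccc(-c3ccoc3)c2)[c:9](=O)[o:1]1`, built on a five-membered ring of O1, C5, N3, N7 and C9. Walk round that ring with me. O1 is bonded to C5 and to C9. C5 carries a methyl group and is bonded to N3. N3 carries no substituent and is bonded to N7. N7 carries an aryl group and is bonded to C9, and C9 bears a carbonyl oxygen outside the ring. What is the aryl group? It is a benzene ring joined to N7, with a furan ring at the meta position, and the furan is attached through a carbon that has no bond to the furan oxygen.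

Which bonds break? C5-O1 breaks and N7-C9 breaks, and both are bonds of the ring. Does a bond form between atoms that were apart? No: the remaining changes lie between atoms already bonded to each other. What do you get on the right? Two molecules, and the ring is gone. C9 leaves with O1 and the carbonyl oxygen as `O=[C:9]=[O:1]`, and C9-O1 rises to a double bond. The other product is the open chain `C[C:5]#[N+:3][N-:7]c1cccc(-c2ccoc2)c1`. You see C5-N3 drawn there as a triple bond, with a formal positive charge on N3 and a formal negative charge on N7. The methyl group stays on C5, and the aryl group stays on N7.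

Counted from the reactant at its lowest located minimum: electronic energies, gas phase, geometries from B3LYP-D3(BJ)/def2-SVP throughout. The barrier of this step: 54.0 kcal/mol at B3LYP-D3(BJ)/def2-SVP; 51.5 kcal/mol at B3LYP-D3(BJ)/def2-TZVP; the move, -2.5 kcal/mol. The 54 steps of its class computed alike show -2.6 kcal/mol in the median for that change, eight of ten between -3.3 kcal/mol and -2.5 kcal/mol: this step lies at the upper edge of that span. Add the class's median to a barrier at B3LYP-D3(BJ)/def2-SVP: in eight of ten or more of these steps the sum lay within 0.7 kcal/mol of the barrier at B3LYP-D3(BJ)/def2-TZVP; on a next step of the class allow for as much. This step's own sum, 51.4 kcal/mol, misses its barrier at B3LYP-D3(BJ)/def2-TZVP by 0.1 kcal/mol: within the allowance; with nothing added the two barriers lie 2.5 kcal/mol apart; this step is one of the 54 steps counted.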